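Begin with what is drawn: `C/[C:1](=[N:5]/[CH:8](C)C)[C:9](C)(C)O>>C[CH:9](C)O.C[C-:1]=[N+:5]=[C:8](C)C`. Which groups sit on the reacting atoms? C1 is the carbon of the carbon-nitrogen double bond, and beside C9 it carries a methyl group. C9 carries two methyl groups and a hydroxyl group. N5 is the nitrogen of that double bond, and its other neighbour is C8, which bears two methyl groups and H8. C8 and C9 are not bonded to each other as drawn: the connection between them runs through N5 and C1.

On the right of the arrow stand two molecules. In `C[CH:9](C)O` C9 holds the former H8 beside its hydroxyl group and its two methyl groups. In `C[C-:1]=[N+:5]=[C:8](C)C` the atoms C1, N5 and C8 form a chain, with a negative formal charge on C1 and a positive one on N5. So the drawing demands this much: C9-H8 forms, C9-C1 breaks, C8-H8 breaks and C8-N5 rises to a double bond. The hydroxyl group and every methyl group keep their places on their carbons.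

What the drawing does not give is how all this happens, so the forecaster's reasoning comes in here. The forecaster reasoned that the products would lie high in energy above the reactant. It concluded that the transition state would be late. The forecaster argued that two methyl groups and a hydroxyl group would help C9 tolerate positive character. It expected C1 to hold the developing negative charge. It reasoned that the stretching of C9-C1 would therefore run ahead of the hydrogen transfer. H8 should leave C8 only once that electron-poor centre had formed. The forecaster pictured a single transition state and a flat region beyond it in which the hydrogen would complete its jump. That would make a path in two stages. The forecaster judged the height of the barrier from the small ring of the transfer and the charges of the product.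

Four questions stand open: the height, the position of the top, the sequence of the bonds and the shape of the path. What would count as an answer? An energy for the height, a place on the path for the position, and a mark on each bond for the sequence.

The yardstick has to be fixed at the outset: barriers are counted from the minimum at the reactant end of the path; unless something else is named they are given in electronic energy, in the gas phase, at B3LYP-D3(BJ)/def2-SVP. Bond orders are Wiberg bond orders in the IAO basis.

A sceptic wants positions alongside heights. What is there to look at in the molecule? The distance from H8 to C9, and the two bonds that have to break.

At 2% of the stretch of the path in which the bonds change the electronic energy at B3LYP-D3(BJ)/def2-SVP in the gas phase is 39.2 kcal/mol above the minimum at the reactant end of the path, with C9-H8 at 2.14 Å (bond order 0.01), C9-C1 at 1.89 Å (0.81), C8-H8 at 1.08 Å (0.91).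

Now the top of the path. How high does it stand? The calculation finds an 82.2 kcal/mol barrier in electronic energy above the minimum at the reactant end of the path at B3LYP-D3(BJ)/def2-SVP in the gas phase. Beside it stands a 90.5 kcal/mol barrier in electronic energy above the minimum at the reactant end of the path at ωB97M-V/def2-TZVP//B3LYP-D3(BJ)/def2-SVP in the gas phase. The blind forecast of 58.0 kcal/mol for the barrier in electronic energy above the minimum at the reactant end of the path at B3LYP-D3(BJ)/def2-SVP in the gas phase came out 24.2 kcal/mol too low.

Where on the stretch does that top lie? The transition state lies at 81% of the stretch of the path in which the bonds change. As to position, the blind forecast that the transition state would be late does not hold: judged by how far the bond changes have come, the transition state is central.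

Do the bonds change together or one after the other? That needs a mark for each bond. C9-C1 reaches half of its change at 67% of the stretch of the path in which the bonds change. C9-H8 reaches half of its change at 82% of that stretch, and C8-H8 reaches half of its change at 82% of that stretch. And at the saddle point itself? At the transition state, C9-C1 is further along than C8-H8. The blind forecast that C9-C1 would change before C9-H8 along the path has the numbers leaning in its favour: they put C9-C1 ahead, though not by enough on every measure for a firm call. And the shape of the path: the forecast that the path would run in two stages does not hold: the path runs in one stage.

One look remains, on the far side of the saddle point. Where does H8 stand there between C8 and C9, and what is left of the bond from C9 to C1?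

At 99% of the stretch of the path in which the bonds change the electronic energy at B3LYP-D3(BJ)/def2-SVP in the gas phase is 67.2 kcal/mol above the minimum at the reactant end of the path, with C9-H8 at 1.11 Å (bond order 0.85), C9-C1 at 2.64 Å (0.03), C8-H8 at 1.79 Å (0.08). At 99% of that stretch the path is not yet at its end: the energy there lies 30.6 kcal/mol above the minimum at the product end of the path. The step carries a 36.6 kcal/mol reaction energy in electronic energy between the minima at the two ends of the path at B3LYP-D3(BJ)/def2-SVP in the gas phase. With the geometries unchanged, a better level, ωB97M-V/def2-TZVP, gives this step a reaction energy of +44.0 kcal/mol.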